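How high is the barrier of the step `[CH:8]#[N+:2][S-:6].C[C:5]#[C:4]C>>C[c:5]1[cH:8][n:2][s:6][c:4]1C`, and by how much does that number differ from one level of theory to another?

Two bonds have to be made: C8-C5 forms between the carbon of `[CH:8]#[N+:2][S-:6]` and one alkyne carbon of `C[C:5]#[C:4]C`, and S6-C4 forms between the sulfur of the same molecule and the other alkyne carbon. No bond has to be broken outright. C8-N2 and C5-C4, both triple as drawn on the left, stand as ring bonds on the right. In `[CH:8]#[N+:2][S-:6]` the chain runs C8, N2, S6, with a formal positive charge on N2 and a formal negative charge on S6. Each of C5 and C4 bears a methyl group, and both methyl groups stay on the ring of `C[c:5]1[cH:8][n:2][s:6][c:4]1C`. That ring has five atoms: C8, N2, S6, C4 and C5.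

As drawn, from left to right, this step is a 1,3-dipolar cycloaddition of a nitrile sulfide to an alkyne.

The saddle point and the minima on both sides were optimised at B3LYP-D3(BJ)/def2-SVP in the gas phase. Every other level named below is a single point on those geometries. Three questions are open. How high is the barrier at the level of the geometry? What do the other levels give on the same structures? How large is each shift against the level of the geometry?

Unless something else is named, an energy here is an electronic energy at B3LYP-D3(BJ)/def2-SVP in the gas phase, and a barrier is counted from the separated molecules. For the passage over the saddle point, the calculation finds a 9.5 kcal/mol barrier in electronic energy above the separated molecules at B3LYP-D3(BJ)/def2-SVP in the gas phase. The first single point yields a 14.9 kcal/mol barrier in electronic energy above the separated molecules at M06-2X/def2-TZVP//B3LYP-D3(BJ)/def2-SVP in the gas phase. The second brings a 13.9 kcal/mol barrier in electronic energy above the separated molecules at ωB97M-V/def2-TZVP//B3LYP-D3(BJ)/def2-SVP in the gas phase. The third returns a 15.2 kcal/mol barrier in electronic energy above the separated molecules at ωB97X-D/def2-TZVP//B3LYP-D3(BJ)/def2-SVP in the gas phase.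

What of the product end of the step? The geometry's own level places it at a -80.3 kcal/mol reaction energy in electronic energy between the separate, relaxed molecules of the two sides at B3LYP-D3(BJ)/def2-SVP in the gas phase. The first single point yields a -79.9 kcal/mol reaction energy in electronic energy between the separate, relaxed molecules of the two sides at M06-2X/def2-TZVP//B3LYP-D3(BJ)/def2-SVP in the gas phase. The second brings a -86.1 kcal/mol reaction energy in electronic energy between the separate, relaxed molecules of the two sides at ωB97M-V/def2-TZVP//B3LYP-D3(BJ)/def2-SVP in the gas phase. The third returns a -84.9 kcal/mol reaction energy in electronic energy between the separate, relaxed molecules of the two sides at ωB97X-D/def2-TZVP//B3LYP-D3(BJ)/def2-SVP in the gas phase.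

That leaves the shifts in the barrier, taken in the same order. Set against B3LYP-D3(BJ)/def2-SVP, M06-2X/def2-TZVP//B3LYP-D3(BJ)/def2-SVP raises the barrier, counted from the separated molecules, by 5.5 kcal/mol, both in electronic energy in the gas phase. Next, set against B3LYP-D3(BJ)/def2-SVP, ωB97M-V/def2-TZVP//B3LYP-D3(BJ)/def2-SVP raises the barrier, counted from the separated molecules, by 4.5 kcal/mol, both in electronic energy in the gas phase. Finally, set against B3LYP-D3(BJ)/def2-SVP, ωB97X-D/def2-TZVP//B3LYP-D3(BJ)/def2-SVP raises the barrier, counted from the separated molecules, by 5.8 kcal/mol, both in electronic energy in the gas phase.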